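Which bonds have to be made and broken in `c1ccc2[C@@H]3[C:9]4[C@H]([C@](c5ccccc5)(c2c1)CC3)CN(C(CCCOC)=O)C4.O=C(OC)[CH:4]=[CH2:1]>>C(OC)CCC(N1C[C@@H]2[C@:9](C1)([C@H]1c3c([C@@]2(CC1)c1ccccc1)cccc3)[CH2:1][CH:4]C(=O)OC)=O`? C9-C1 forms, and nothing is drawn as breaking. C1-C4, a double bond in the methyl acrylate, falls to a single bond. In kind, the step is an addition of a carbon radical to an alkene that carries an acceptor group.

What has to be known about the atoms involved? The substrate holds a five-membered ring with one nitrogen. C9 is a member of that ring, carries no hydrogen and has three carbon neighbours. In the methyl acrylate, C1 is the methylene end of the alkene, and C4 bears the ester group and one hydrogen. In the drawn product, C4 keeps that ester group and carries the open valence.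

A sceptic asks for distances before any energy. What does the alkene bond measure in the reactants? The calculation shows C1-C4 at 1.33 Å at the path's reactant end. How close do C9 and C1 stand at the saddle point, and what has become of C1-C4 there? Next comes C9-C1 at 2.34 Å at the transition state, beside C1-C4 of length 1.35 Å in the transition state. And the product? Its computed structure has C9-C1 of length 1.56 Å at the product end of the path and C1-C4 at 1.48 Å at the product end.

Distances leave the cost open. What is the barrier, and where does the step finish? Here, the measure is gas-phase electronic energy, from the two partners' complex. The energies and geometries were taken from a neural network potential named OrbMol v2. The addition comes out with a 2.8 kcal/mol barrier. The step finishes with a -26.3 kcal/mol reaction energy, from start to end of the path. One arrangement and conformer of the partners was followed, and a lower one may exist. The potential was trained to match ωB97M-V in def2-TZVPD.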